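In `COC[C@@:6]1(C)[C:3](=O)[CH:4]=[C:2]1C>>COC/[C:6](C)=[C:2](\C)[CH:4]=[C:3]=O`, C6 is a quaternary ring carbon that carries a methyl group and a methoxymethyl group, whose ether oxygen stands two bonds away from C6. C3, the neighbour of C6 on one side, is the carbonyl carbon and bears the ketone oxygen. C2, the neighbour of C6 on the other side, carries a second methyl group. C4 bears the one hydrogen on the ring and links C3 to C2 through the double bond C4-C2. The reactant is therefore a cyclobutenone, a four-membered carbocycle with a ketone and a carbon-carbon double bond in the ring.

The product is an open chain, so a ring bond has to go. Comparing the two sides shows which one: C3-C6 breaks, and no new bond forms between atoms that were apart. The other changes occur in bonds that are already present. C3-C4 rises to a double bond, and the carbon-oxygen double bond stays in place, so C3 becomes the central carbon of a ketene. C2-C6 rises to a double bond, and C4-C2 drops to a single bond. The chain C6, C2, C4, C3 therefore remains connected, and the product is a vinylketene. C6, a stereocentre in the reactant, is an alkene carbon in the product. As drawn there, the methoxymethyl group stands on the same side of C2-C6 as the methyl group on C2, and the methyl group on C6 stands on the same side as C4.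

How high is the barrier to this ring opening?

No structure was relaxed in a solvent: each number there rests on single points at the gas-phase geometries and is set against the gas phase; energies are electronic, at B3LYP-D3(BJ)/def2-SVP, the barrier counted from the minimum at the reactant end of the path; 0.5 kcal/mol or less counts as about the same. The calculation gives the ring opening a barrier of 27.9 kcal/mol in the gas phase. With the conductor-like model, acetonitrile raises the barrier by 2.2 kcal/mol; toluene raises it by 1.3 kcal/mol. With SMD, acetonitrile raises the barrier by 2.2 kcal/mol; toluene raises it by 1.2 kcal/mol. Which of the two continuum models is used, the conductor-like one or SMD, moves the barrier by no more than 0.5 kcal/mol for either solvent. The charges are IAO charges. The labelled atoms are the ring carbons of the reactant as drawn, C2, C3, C4 and C6: C3-C6 breaks, C3-C4 and C2-C6 rise to double bonds, and C4-C2 drops to a single bond. Signs aside, the labelled atoms bear 0.16 e more charge at the transition state than at the reactant end of the path. Take 100 steps computed alike whose labelled atoms bear over 0.10 e more charge, signs aside, at the transition state: acetonitrile in the conductor-like model lowers the barrier in 64 of them, leaves it about the same in 20 and raises it in 16; this step is among the 16 with the higher barrier; in SMD acetonitrile raises this step's barrier.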